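Start with the groups on the reacting atoms, and keep the drawing in front of you: `O=[C:2]([N:6]=[N+:1]=[N-:7])[c:9]1cccc(Cc2ccccc2)c1>>[N:7]#[N:1].O=[C:2]=[N:6][c:9]1cccc(Cc2ccccc2)c1`. The step drawn here, read from left to right, is a Curtius rearrangement. What does C2 carry? You see three neighbours on this carbon: a doubly bonded oxygen, the ring carbon C9 and the nitrogen N6. The reactant is an acyl azide. Now walk along the azide chain. N6 is joined to C2 and, by a double bond, to N1. N1 is the central nitrogen and has a formal plus charge, and N7, at the end of the chain, has a formal minus charge.

And C9? It is a carbon of a six-membered benzene ring, and it bears no hydrogen. Going round that ring from C9, you pass one carbon that bears hydrogen and then reach the carbon that carries the benzyl group, a methylene linked to a second phenyl ring. That benzyl group stands on neither reacting atom, and no bond in it changes.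

Which bonds change, then? Two bonds break: C9-C2 and N6-N1. One new bond forms: C9-N6. C2-N6 rises to a double bond, and N1-N7 rises to a triple bond. What leaves? N1 and N7 depart as dinitrogen, `N#N`. What stays is the isocyanate `O=[C:2]=[N:6][c:9]1cccc(Cc2ccccc2)c1`: N6 now bears the ring carbon C9 and a double bond to C2, and C2 bears two double bonds, one to oxygen and one to N6. Neither product has a formal charge.

Both barriers are electronic energies in the gas phase, counted from the reactant at its lowest located minimum, on geometries from B3LYP-D3(BJ)/def2-SVP. The barrier of this step: 40.9 kcal/mol at B3LYP-D3(BJ)/def2-SVP; 34.1 kcal/mol at B3LYP-D3(BJ)/def2-TZVP; the move, -6.8 kcal/mol. In its class, 203 steps computed alike, the same change comes to -5.7 kcal/mol in the median and to between -6.8 kcal/mol and -5.2 kcal/mol in eight of ten: this step lies at the lower edge of that span. What to allow for on a next step of this class computed alike: 1.1 kcal/mol around the barrier at B3LYP-D3(BJ)/def2-SVP with the class's median added, as in eight of ten or more of these steps. Held against this step: the sum, 35.2 kcal/mol, lies 1.1 kcal/mol from the barrier at B3LYP-D3(BJ)/def2-TZVP, 34.1 kcal/mol: inside the allowance.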